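The reaction as drawn is `CC(C)(C)O[C:1]1=[CH:2][S:6][C@H:5]1C>>CC(C)(C)O/[C:1](=[CH:5]\C)[CH:2]=[S:6]`. A tert-butoxy group sits on C1 through its oxygen, a methyl group and a hydrogen sit on C5, and one hydrogen sits on C2, while S6 carries no substituent.

The step drawn here, read from left to right, is a four-electron ring opening of a 2H-thiete.

What is the molecule on the left? It is a four-membered ring of three carbons and one sulfur, with one carbon-carbon double bond inside the ring. C1 and C2 are the two ends of that double bond, and C5 is a stereocentre of the configuration drawn.

What is the molecule on the right? It is an open chain: a thioaldehyde whose thiocarbonyl carbon is C2, attached to a tert-butyl enol ether.

Which bond is gone? S6-C5 breaks, and the ring opens between the sulfur and the carbon that bears the methyl group. No pair of atoms that stood apart on the left is joined on the right.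

Which drawn bonds change their order? S6-C2 rises to a double bond, which makes S6 a terminal atom. C1-C5 rises to a double bond, and C2-C1 drops to a single bond.

How does the new alkene stand as drawn? Across C1-C5, the methyl group is cis to the tert-butoxy oxygen and trans to C2.

In this class one molecule becomes another; the two reaction energies told here are taken between the reactant and the product, each at its lowest located minimum, as the product side's energy less the reactant side's; geometries, harmonic frequencies and energies are all computed at B3LYP-D3(BJ)/def2-SVP in the gas phase; free energies are for ideal gases at 298.15 K, each species at 1 atm; the entropy term of a correction is minus that temperature times the change of entropy, so a loss of entropy gives it a plus sign.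

The correction of this step is -1.2 kcal/mol: its reaction energy is -6.1 kcal/mol in electronic energy and -7.3 kcal/mol in free energy.

-1.0 kcal/mol is the entropy term by itself: with the count of molecules unchanged, translation carries over and rotation nearly so; the rest of the correction, -0.2 kcal/mol, is zero-point energy and thermal enthalpy.

Class aside, over 17,607 computed steps in which one molecule becomes another, none larger than 26 non-hydrogen atoms, the middle one of the corrections is +0.1 kcal/mol; four in five stay between -1.6 kcal/mol and +3.1 kcal/mol; where no class is known, the rule by the count of molecules adds nothing to the electronic reaction energy; keep a margin of 3.0 kcal/mol.

Within the class, over 106 counted steps, the correction has its median at -1.0 kcal/mol; -1.6 kcal/mol to -0.2 kcal/mol holds four of five; this step's own correction lies inside that range.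

The class's rule gives a further step's reaction energy in free energy as its electronic reaction energy less 1.0 kcal/mol, and its margin is 0.8 kcal/mol (how far that range reaches from its median: at least four in five of the counted steps stay within that margin); what the margin covers is the correction's spread, not the error of a reaction energy; this class's margin exceeds half of its median correction (0.8 kcal/mol against 1.0 kcal/mol): four in five counted steps are corrected the same way, by anything from -1.6 kcal/mol to -0.2 kcal/mol, so the class's rule gives the sign rather than the amount.

On this step the rule by the count of molecules adds nothing: -6.1 kcal/mol against -7.3 kcal/mol computed, 1.2 kcal/mol apart, inside the count's margin of 3.0 kcal/mol.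

With the class known, -6.1 kcal/mol less 1.0 kcal/mol comes to -7.1 kcal/mol, which leaves 0.2 kcal/mol to the computed -7.3 kcal/mol, inside the class's margin of 0.8 kcal/mol; of the two the class's rule lands nearer.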